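Which molecules stand on the two sides of this step, and which bonds between the labelled atoms are new, altered or gone?

On the left of `CC(=O)OC[C:5]([C-:1](S(C)(=O)=O)[N+:9](C)=[CH2:3])=[O:8]>>CC(=O)OC[C:5]1=[C:1](S(C)(=O)=O)[N:9](C)[CH2:3][O:8]1`, a methylsulfonyl group stands on C1, which bears the formal negative charge, and an acetoxymethyl group stands on the neighbouring carbonyl carbon C5. The formal positive charge lies on N9, which bears a methyl group, and C3 is an unsubstituted methylene end, doubly bonded to N9.

The step drawn here, read from left to right, is a ring closure of an acyl azomethine ylide to a 4-oxazoline.

The reactant is a single open-chain molecule, in which the carbonyl oxygen O8 and the methylene carbon C3 have no bond between them. The product, also a single molecule, is neutral and holds a five-membered ring made up of O8, C5, C1, N9 and C3. The new bond is C3-O8, and it closes that ring. C5-O8 drops to a single bond, which leaves O8 a ring oxygen with two carbon neighbours. C1-C5 rises to a double bond, and this carbon-carbon double bond lies inside the ring. N9-C3 drops to a single bond, which leaves C3 a methylene group in the ring. The drawing shows no bond that breaks. Neither formal charge remains on the product side: C1 and N9 are both neutral as drawn.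

The class is one in which one molecule becomes another; a single level serves throughout, B3LYP-D3(BJ)/def2-SVP in the gas phase, for geometries and harmonic frequencies too; each reaction energy is the difference between the reactant and the product, each at its lowest located minimum: what the product side has, less what the reactant side has; free energies are for ideal gases at 298.15 K, each species at 1 atm; the entropy term of a correction is minus that temperature times the change of entropy, so a loss of entropy gives it a plus sign. The electronic reaction energy of this step, -9.5 kcal/mol, becomes -8.1 kcal/mol in free energy: the correction amounts to +1.4 kcal/mol. +0.5 kcal/mol is the entropy term by itself: with the count of molecules unchanged, translation carries over and rotation nearly so; zero-point energy and thermal enthalpy make up the other +0.9 kcal/mol of the correction. For the 17,607 computed steps of whatever class in which one molecule becomes another, the largest with 26 non-hydrogen atoms, the corrections centre on a median of +0.1 kcal/mol, with four in five between -1.6 kcal/mol and +3.1 kcal/mol; for a step whose class is not counted, that gives the rule by the count of molecules: the electronic reaction energy as it stands, margin 3.0 kcal/mol. Taken by itself, this class has 55 counted steps with a median correction of +1.3 kcal/mol, and +0.8 kcal/mol to +1.8 kcal/mol holds four in five; this step lies inside that range. With the class known, add 1.3 kcal/mol to a further step's electronic reaction energy to get the one in free energy, with a margin of 0.5 kcal/mol, that range's farthest reach from its median, which covers at least four in five of the counted steps; the margins told here describe the correction's spread, not the reaction energy's accuracy. Here the rule by the count of molecules leaves -9.5 kcal/mol as it stands, and the calculation gives -8.1 kcal/mol: a gap of 1.4 kcal/mol, inside that rule's margin of 3.0 kcal/mol. The class's rule on this step: -9.5 kcal/mol plus 1.3 kcal/mol gives -8.2 kcal/mol, which lies 0.1 kcal/mol from the computed -8.1 kcal/mol, inside the class's margin of 0.5 kcal/mol; the nearer estimate is the class's.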